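Exam question: what happens along the path of `Fc1ccc([C:8]2=[C:2](C(F)(F)F)[CH2:3][C:1](=[O:6])[CH2:7]2)cc1>>[O+:6]#[C-:1].Fc1ccc([C:8](=[CH2:7])[C:2](C(F)(F)F)=[CH2:3])cc1`, and how high is its barrier?

The reactant is a five-membered cyclic ketone. C1 carries the oxygen O6 and stands between two methylene carbons, C3 and C7. C3 is bonded to C2, which bears the trifluoromethyl group. C7 is bonded to C8, which bears the fluorinated aryl ring. C2 and C8 are joined by a double bond. Two bonds break as drawn, C7-C1 and C3-C1, and O6 leaves with C1. On the right-hand side C7-C8 rises to a double bond, C2-C3 rises to a double bond, C1-O6 rises to a triple bond, and C8-C2 drops to a single bond. The step drawn here, read from left to right, is a cheletropic loss of carbon monoxide from a cyclic ketone to a diene.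

The forecaster reasoned that electron counting made this an allowed process. It expected a single transition state with no intermediate, and it pictured the whole change as one stage. The forecaster argued that two carbon-carbon bonds would have to be largely broken before the carbon monoxide and the diene paid anything back. The forecaster expected C7-C1 to run ahead of C3-C1. It reasoned that lengthening C7-C1 would be rewarded earlier by delocalisation into the aryl ring on C8 (a mistake, since C8 would be the middle carbon of an allyl unit, so a charge or radical at C7 spreads to C2 and not into that ring), and that the trifluoromethyl group on C2 would offer less help at C3. The forecaster judged that both bonds would be partly broken at the transition state, which would place it near the middle of the path.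

Now to the calculation. What follows is electronic energy at B3LYP-D3(BJ)/def2-SVP in the gas phase wherever nothing else is named, with each barrier counted from the minimum at the reactant end of the path. For the bonds, by bond order is meant the Wiberg bond order in the IAO basis.

Where does the transition state lie? The transition state comes at 52% of the stretch of the path in which the bonds change. Concerning position, the blind forecast that the transition state would be central holds: judged by how far the bond changes have come, the transition state is central. For the bonds C7-C1 and C3-C1, 52% into the stretch of the path in which the bonds change, the electronic energy at B3LYP-D3(BJ)/def2-SVP in the gas phase stands at 55.6 kcal/mol above the minimum at the reactant end of the path; C7-C1 is 2.13 Å long (bond order 0.40), C3-C1 is 2.12 Å long (0.40).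

The climb to that saddle point comes out as a barrier in electronic energy above the minimum at the reactant end of the path at B3LYP-D3(BJ)/def2-SVP in the gas phase that comes to 55.6 kcal/mol. Beside it stands a barrier in electronic energy above the minimum at the reactant end of the path at ωB97M-V/def2-TZVP//B3LYP-D3(BJ)/def2-SVP in the gas phase that comes to 56.6 kcal/mol. The blind forecast of 45.0 kcal/mol for the barrier in electronic energy above the minimum at the reactant end of the path at B3LYP-D3(BJ)/def2-SVP in the gas phase lies 10.6 kcal/mol under the calculated value.

Do the two bonds change together or one after the other? At the transition state, C7-C1 and C3-C1 are about equally far along. The blind forecast that C7-C1 would change before C3-C1 along the path does not hold: along the path C7-C1 and C3-C1 change together. Regarding the shape of the path, the forecast that the path would run in one stage holds: along the path the bonds change in one stage.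

Staying with C7-C1 and C3-C1, 99% into the stretch of the path in which the bonds change, the electronic energy at B3LYP-D3(BJ)/def2-SVP in the gas phase stands at 39.5 kcal/mol above the minimum at the reactant end of the path; C7-C1 is 2.68 Å long (bond order 0.06), C3-C1 is 2.67 Å long (0.05). The point at 99% of that stretch is not the path's end: its energy stands 9.9 kcal/mol above the minimum at the product end of the path. The calculation gives a 29.6 kcal/mol reaction energy in electronic energy between the minima at the two ends of the path at B3LYP-D3(BJ)/def2-SVP in the gas phase. This step's reaction energy is better taken from ωB97M-V/def2-TZVP, which on the same geometries gives +24.6 kcal/mol.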